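Let us start with what the drawing shows. The diene `Br[c:8]1o[cH:6][cH:4][cH:2]1` is a five-membered ring with one oxygen, and that oxygen joins C8 and C6. C8 carries the bromine; C6, C4 and C2 each carry a hydrogen. The partner `O=C1C=C(F)C(=O)[CH:9]=[CH:3]1` is a six-membered ring with two carbonyl groups and two ring double bonds. One of these double bonds bears the fluorine and stays as it is. The other is C9-C3, with a hydrogen on each carbon and a carbonyl carbon next to each; the carbonyl next to C9 is the one that also adjoins the fluorinated carbon.

Now we draw the product, `O=C1C=C(F)C(=O)[C@@H:9]2[C@:8]3(Br)O[C@@H:6]([CH:4]=[CH:2]3)[C@H:3]12`. C8-C9 forms and C6-C3 forms, so the bromine-bearing carbon is joined to C9. C8-C2 drops to a single bond, C4-C6 drops to a single bond, and C9-C3 drops to a single bond. C2-C4 rises to a double bond. At the saddle point the reacting atoms form a ring of six atoms, and the approach is exo.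

We fix our convention: unless something else is named, an energy here is an electronic energy at B3LYP-D3(BJ)/def2-SVP in the gas phase, and a barrier is counted from the separated molecules. All geometries come from that optimisation, and every other level is a single point on them.

What is open, then? How high is the barrier for this step, and how does the number differ when we go from the geometry's own level to each of the others?

We take the shifts before the barriers, beginning with the same functional name in the other basis set: set against B3LYP-D3(BJ)/def2-SVP, B3LYP-D3(BJ)/def2-TZVP//B3LYP-D3(BJ)/def2-SVP raises the barrier, counted from the separated molecules, by 3.8 kcal/mol, both in electronic energy in the gas phase. For the next level on our board, set against B3LYP-D3(BJ)/def2-SVP, M06-2X/def2-TZVP//B3LYP-D3(BJ)/def2-SVP raises the barrier, counted from the separated molecules, by 4.5 kcal/mol, both in electronic energy in the gas phase. Then, set against B3LYP-D3(BJ)/def2-SVP, PBE0-D3(BJ)/def2-TZVP//B3LYP-D3(BJ)/def2-SVP moves the barrier, counted from the separated molecules, by 0.7 kcal/mol, which counts as about the same, both in electronic energy in the gas phase. For the remaining level, set against B3LYP-D3(BJ)/def2-SVP, ωB97M-V/def2-TZVP//B3LYP-D3(BJ)/def2-SVP raises the barrier, counted from the separated molecules, by 3.7 kcal/mol, both in electronic energy in the gas phase.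

The barriers themselves come in the same order of levels: with the saddle point and the minima on both sides kept as optimised at B3LYP-D3(BJ)/def2-SVP, the barrier in electronic energy above the separated molecules in the gas phase comes to 11.9 kcal/mol at B3LYP-D3(BJ)/def2-SVP, 15.7 kcal/mol at B3LYP-D3(BJ)/def2-TZVP, 16.4 kcal/mol at M06-2X/def2-TZVP, 11.1 kcal/mol at PBE0-D3(BJ)/def2-TZVP and 15.6 kcal/mol at ωB97M-V/def2-TZVP.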